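`CS[C@@H]1[C@@H](C)[C@H:7]2[N:3]=[N:2][C@@H:4]1[CH:8]=[N:1]2`

Notes to self, reading the reactant first. C7 and C4 are the bridgeheads, each with one hydrogen. Next to C4 sits the ring carbon with the methylthio group, and next to C7 the ring carbon with the methyl group. C4 also carries C8 and N2, while C7 carries N1 and N3. So C8 and N1 form the imine bridge, and N2 and N3 form the azo bridge.

The step as drawn: `CS[C@@H]1[C@@H](C)[C@H:7]2[N:3]=[N:2][C@@H:4]1[CH:8]=[N:1]2>>CS[C@@H]1[C@@H](C)[CH:7]=[N:1][CH:8]=[CH:4]1.[N:2]#[N:3]`.

As drawn, from left to right, this step is a retro-Diels-Alder loss of dinitrogen from the bicyclic adduct of an azine and an alkene.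

From the drawing, C4-N2 and N3-C7 break, and N2 and N3 leave as dinitrogen. C7-N1 rises to a double bond, C4-C8 rises to a double bond, N2-N3 rises to a triple bond, and N1-C8 drops to a single bond.

The forecaster reasoned that both carbon-nitrogen bonds would have to stretch substantially before the saddle point. It thought the imine bridge should ease the climb somewhat. The forecaster expected dinitrogen, the opened bicycle and a conjugated ring to drive the reaction energy negative. It reasoned that the two saturated ring carbons kept in the product would cap that gain.

Now for numbers. The setting, unless another is named: electronic energy, ωB97M-V/def2-TZVP//B3LYP-D3(BJ)/def2-SVP, the gas phase, with a barrier measured from the reactant at its lowest located minimum. The calculation arrives at a barrier that comes to 10.4 kcal/mol above the reactant at its lowest located minimum, in electronic energy at ωB97M-V/def2-TZVP//B3LYP-D3(BJ)/def2-SVP in the gas phase. On the height of the climb, the blind forecast of 30.0 kcal/mol for the barrier in electronic energy above the reactant at its lowest located minimum at ωB97M-V/def2-TZVP//B3LYP-D3(BJ)/def2-SVP in the gas phase was 19.6 kcal/mol too high.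

Next question: where does the count start? The reactant is one molecule, and the path has a minimum of its own on that side. Starting there, the saddle point sits at a barrier that comes to 9.8 kcal/mol above the minimum at the reactant end of the path, in electronic energy at ωB97M-V/def2-TZVP//B3LYP-D3(BJ)/def2-SVP in the gas phase.

Now the same structures under different functionals. One set of structures, the saddle point and the minima on both sides as optimised at B3LYP-D3(BJ)/def2-SVP, gives a barrier in electronic energy above the reactant at its lowest located minimum in the gas phase of 6.6 kcal/mol at B3LYP-D3(BJ)/def2-SVP, 5.5 kcal/mol at B3LYP-D3(BJ)/def2-TZVP, 8.8 kcal/mol at M06-2X/def2-TZVP, 11.5 kcal/mol at ωB97X-D/def2-SVP and 10.4 kcal/mol at ωB97M-V/def2-TZVP. Set against B3LYP-D3(BJ)/def2-SVP, M06-2X/def2-TZVP//B3LYP-D3(BJ)/def2-SVP raises the barrier, counted from the reactant at its lowest located minimum, by 2.2 kcal/mol; both barriers are in electronic energy in the gas phase. Likewise, set against B3LYP-D3(BJ)/def2-SVP, ωB97X-D/def2-SVP//B3LYP-D3(BJ)/def2-SVP raises the barrier, counted from the reactant at its lowest located minimum, by 4.9 kcal/mol; both barriers are in electronic energy in the gas phase.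

Solvent comes last. The barrier, counted from the reactant at its lowest located minimum, rises by 2.0 kcal/mol on the way from the gas phase into a conductor-like polarizable continuum model of acetonitrile, at B3LYP-D3(BJ)/def2-SVP, in electronic energy. With the second model for that solvent, the barrier, counted from the reactant at its lowest located minimum, rises by 2.3 kcal/mol on the way from the gas phase into the SMD (solvation model based on density) continuum model of acetonitrile, at B3LYP-D3(BJ)/def2-SVP, in electronic energy. The other solvent comes next: the barrier, counted from the reactant at its lowest located minimum, rises by 1.1 kcal/mol on the way from the gas phase into a conductor-like polarizable continuum model of toluene, at B3LYP-D3(BJ)/def2-SVP, in electronic energy. In its second model, the barrier, counted from the reactant at its lowest located minimum, rises by 1.1 kcal/mol on the way from the gas phase into the SMD (solvation model based on density) continuum model of toluene, at B3LYP-D3(BJ)/def2-SVP, in electronic energy.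

Finally, where the step leads. The path ends with a -35.4 kcal/mol reaction energy between the minima at the two ends of the path, in electronic energy at ωB97M-V/def2-TZVP//B3LYP-D3(BJ)/def2-SVP in the gas phase. The same path also carries a -33.3 kcal/mol reaction energy between the minima at the two ends of the path, in electronic energy at B3LYP-D3(BJ)/def2-SVP in the gas phase. The separated products come to a -33.2 kcal/mol reaction energy between the separate, relaxed molecules of the two sides, in electronic energy at ωB97M-V/def2-TZVP//B3LYP-D3(BJ)/def2-SVP in the gas phase. For the energy of the whole step, the blind forecast of -40.0 kcal/mol for the reaction energy in electronic energy between the separate, relaxed molecules of the two sides at ωB97M-V/def2-TZVP//B3LYP-D3(BJ)/def2-SVP in the gas phase was 6.8 kcal/mol too low.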